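Notes to self on a six-centre amino and hydrogen transfer, with a blind forecast checked item by item against the calculation.

What the forecaster could see: the two drawn reactants, the two drawn products, the list of bonds that change, the method and the medium. What it could not see: any energy, any length, any bond order. The whole labelled reaction is `[H]/[N:1]=[N:7]/C.C[C:4](C)([NH2:3])[NH2:5]>>C[C:4](C)=[NH:5].C[N:7]([NH2:1])[NH2:3]`. To fix the names, partner A is `C[C:4](C)([NH2:3])[NH2:5]`, which bears N3, C4, N5 and H5, and partner B is `[H]/[N:1]=[N:7]/C`, which bears N1 and N7.

Reading the drawings only. C4 carries two methyl groups and two nitrogens, N3 and N5. N3-C4 breaks and N7-N3 forms, so the amino group moves from carbon to the methyl-bearing nitrogen of partner B. H5-N5 breaks and N1-H5 forms, so the hydrogen goes to the other nitrogen of the double bond. C4-N5 rises to a double bond, and N7-N1 drops to a single bond. The products are `C[C:4](C)=[NH:5]` and `C[N:7]([NH2:1])[NH2:3]`. At the transition state the reacting atoms form a ring of six atoms: H5, N5, C4, N3, N7, N1.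

Now the forecast, shortened. The forecaster reasoned that the breaking bond from carbon to nitrogen is fairly strong, that the new bond between two nitrogens is weak, and that the pi bond given up is only moderately weak. It reasoned that the two methyl groups on C4 would help the developing imine somewhat. The lone pair on N5 was expected to push toward C4 as the hydrogen leaves and to assist the departure of N3. The methyl group on N7 was thought to get slightly in the way of the incoming N3. From this balance the forecaster expected a barrier above what ordinary pericyclic reactions cost. On geometry, the forecaster argued that a weak new bond and a product without a strong energetic pull should put the transition state about midway, that is, central. It expected the bond to N7 to be already short while N3-C4 would be stretched somewhat beyond it.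

On to the calculation, geometry before energy. The optimised saddle point has a single imaginary frequency of 898i cm-1. For the amino transfer, start with the new bond: the structure shows N7-N3 measuring 1.88 Å at the transition state, on its way to N7-N3 measuring 1.43 Å at the product end of the path. The blind forecast of 1.88 Å for N7-N3 at the transition state came out exactly right, which counts as a hit. The bond that lets N3 go starts with N3-C4 measuring 1.48 Å at the reactant end of the path, and the saddle point has N3-C4 measuring 1.82 Å at the transition state. For this distance, the forecast of 1.98 Å for N3-C4 came out 0.16 Å too long. The hydrogen sits between its two nitrogens, with H5-N5 measuring 1.45 Å and N1-H5 measuring 1.17 Å.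

How far has each bond come? A convention is needed here: charges are IAO charges and bond orders are Wiberg bond orders in the IAO basis. For the hydrogen transfer, H5-N5 stands at 67% of its change in bond order at the transition state, and N1-H5 stands at 66% of its change in bond order. For the amino transfer, N7-N3 stands at 56% of its change in bond order, and N3-C4 stands at 43% of its change in bond order. Over the set, the four forming and breaking bonds have made 58% of their change in bond order on average. Regarding where the saddle point lies on the path: the blind forecast that the transition state would be central holds: the transition state is central.

A side note on the motion at the saddle point: H5-N5 makes up 55% of the stretching of the four forming and breaking bonds in the imaginary mode, and N1-H5 makes up 35% of the stretching of the four forming and breaking bonds in the imaginary mode.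

Energies come at the end. The convention: what follows is electronic energy at B3LYP-D3(BJ)/def2-SVP in the gas phase wherever nothing else is named, with each barrier counted from the complex of the two partners. Between the ends of the path the calculation gives a 15.9 kcal/mol reaction energy in electronic energy between the minima at the two ends of the path at B3LYP-D3(BJ)/def2-SVP in the gas phase. Worth keeping for later is where the cost sits: the electronic distortion energy of partner B at B3LYP-D3(BJ)/def2-SVP in the gas phase, 8.6 kcal/mol, is smaller than that of partner A, 69.8 kcal/mol. The climb itself comes out as a 57.2 kcal/mol barrier in electronic energy above the complex of the two partners at B3LYP-D3(BJ)/def2-SVP in the gas phase. As to that height, the blind forecast of 35.0 kcal/mol for the barrier in electronic energy above the complex of the two partners at B3LYP-D3(BJ)/def2-SVP in the gas phase came out 22.2 kcal/mol too low. This step's barrier is better taken from ωB97M-V/def2-TZVP, which on the same geometries gives 67.0 kcal/mol.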